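What happens along the path when these two molecules react, `CC(C)(C)[N:6]=[N+:8]=[N-:1].C/[CH:5]=[CH:7]/[N+](=O)[O-]>>CC(C)(C)[N:6]1[N:8]=[N:1][C@H:7]([N+](=O)[O-])[C@H:5]1C`?

The step drawn here, read from left to right, is a 1,3-dipolar cycloaddition of an azide to an alkene.

Let us take it slowly and start at the reactant end of the path, with the structures as drawn. In `CC(C)(C)[N:6]=[N+:8]=[N-:1]` three nitrogens form a chain: N6 carries the tert-butyl group, N8 stands in the middle with a positive formal charge, and N1 is the terminal atom with a negative formal charge. In `C/[CH:5]=[CH:7]/[N+](=O)[O-]` a double bond joins C5 and C7; C5 carries the methyl group and C7 carries the nitro group.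

Now set the other side beside them. The product `CC(C)(C)[N:6]1[N:8]=[N:1][C@H:7]([N+](=O)[O-])[C@H:5]1C` holds a ring of five atoms, which runs N6, N8, N1, C7, C5 and back to N6. The formal charges on N8 and N1 are gone in that drawing, the tert-butyl group still stands on N6, the methyl group on C5 and the nitro group on C7. Each of the two carbons, C5 and C7, keeps one hydrogen. Reading the two sides against each other, two bonds form, N6-C5 and N1-C7. N6-N8 drops to a single bond, and C5-C7 drops to a single bond.

Two conventions will help you read the numbers. Unless something else is named, an energy here is an electronic energy at B3LYP-D3(BJ)/def2-SVP in the gas phase and a barrier is counted from the complex of the two partners. By bond order is meant the Wiberg bond order in the IAO basis.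

Where does the transition state lie? The transition state comes at 48% of the stretch of the path in which the bonds change. Now keep your eye on the pairs that are joining, N6 with C5 and N1 with C7: once 48% of the stretch of the path in which the bonds change lies behind, the electronic energy at B3LYP-D3(BJ)/def2-SVP in the gas phase has come to 17.7 kcal/mol above the complex of the two partners; N6-C5 measures 2.03 Å (bond order 0.41), N1-C7 measures 2.19 Å (0.33).

How high is the barrier? The calculation finds a barrier of 17.7 kcal/mol at B3LYP-D3(BJ)/def2-SVP in the gas phase, in electronic energy, above the complex of the two partners. Right beside it stands a barrier of 20.7 kcal/mol at ωB97M-V/def2-TZVP//B3LYP-D3(BJ)/def2-SVP in the gas phase, in electronic energy, above the complex of the two partners.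

How far have the bond changes come at the transition state? Judged by how far the bond changes have come at the transition state, 38% on average (under 40% early, over 60% late), the transition state is early; the per cent of the stretch says where it lies on the way, which is another measure. The path has a single stage.

Now look again at N6-C5 and N1-C7: once 97% of the stretch of the path in which the bonds change lies behind, the electronic energy at B3LYP-D3(BJ)/def2-SVP in the gas phase has come to 10.1 kcal/mol below the complex of the two partners; N6-C5 measures 1.56 Å (bond order 0.90), N1-C7 measures 1.61 Å (0.90). The point at 97% of that stretch is not the path's end: its energy stands 6.3 kcal/mol above the minimum at the product end of the path. The calculation gives a reaction energy of -16.4 kcal/mol at B3LYP-D3(BJ)/def2-SVP in the gas phase, in electronic energy, between the minima at the two ends of the path.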